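The 1,3-dioxolan-2-yl member is drawn as `[BH3-:9][NH3+:7].C[C:8](CC1OCCO1)=[O:6]>>[BH2:9][NH2:7].C[C@@H:8](CC1OCCO1)[OH:6]` and the difluoromethyl member as `[BH3-:9][NH3+:7].C[C:8](CC(F)F)=[O:6]>>[BH2:9][NH2:7].C[C@H:8](CC(F)F)[OH:6]`.

As drawn, from left to right, either reaction is a transfer of two hydrogens from an amine borane to a carbonyl group.

The 1,3-dioxolan-2-yl member and the difluoromethyl member use the same amine borane: ammonia borane, with boron B9 joined to nitrogen N7, a formal minus charge on B9 and a formal plus charge on N7. Boron and nitrogen each carry three hydrogens, and the two that leave are H9 on B9 and H7 on N7. The partner in both is a ketone with a methyl group and a methylene group on the carbonyl carbon C8; O6 is the carbonyl oxygen. Two bonds break, B9-H9 and H7-N7, and two form, H9-C8 and H7-O6. C8-O6 drops to a single bond. The one group that differs stands on the methylene carbon. The 1,3-dioxolan-2-yl member has a five-membered ring there, with two oxygens, bonded through the carbon between them; the difluoromethyl member has a carbon with two fluorines and one hydrogen. That group is one carbon away from C8. The products are aminoborane, with B9 and N7 each left holding two hydrogens, and a secondary alcohol, with the former H9 on C8 and the former H7 on O6.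

At 1.0 kcal/mol or less a gap counts as too close to call; both members' barriers are counted from the separated molecules; the kind of energy and the medium stay the same throughout: electronic energy, in the gas phase; the energies at both levels rest on the geometries optimised at B3LYP-D3(BJ)/def2-SVP.

The 1,3-dioxolan-2-yl member comes to a barrier of 4.8 kcal/mol at M06-2X/def2-TZVP, the difluoromethyl member to one of 2.0 kcal/mol, a gap of 2.8 kcal/mol with the difluoromethyl member as the lower.

At ωB97M-V/def2-TZVP, the 1,3-dioxolan-2-yl member has a barrier of 7.0 kcal/mol and the difluoromethyl member one of 4.4 kcal/mol: the difluoromethyl member has the lower barrier, by 2.6 kcal/mol.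

Set against M06-2X/def2-TZVP, ωB97M-V/def2-TZVP moves the 1,3-dioxolan-2-yl member's barrier by +2.2 kcal/mol and the difluoromethyl member's by +2.4 kcal/mol; the gap, the difluoromethyl member's barrier less the 1,3-dioxolan-2-yl member's, goes from -2.8 kcal/mol to -2.6 kcal/mol: a move of 0.2 kcal/mol.

Over 85 counted pairs, made of 88 reactions of this class, by size, the median move is 1.9 kcal/mol for a barrier and 0.2 kcal/mol for a gap, and eight gaps of ten move by 0.3 kcal/mol or less; where the gap is called at M06-2X/def2-TZVP, in 49 pairs, the order holds at ωB97M-V/def2-TZVP in 48, turns in none and is too close to call in 1; the count takes in this pair too.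

With a further pair of the class in view, the estimate of the gap at ωB97M-V/def2-TZVP is the gap at M06-2X/def2-TZVP, to within 0.3 kcal/mol in eight cases of ten; a barrier by itself moves by 1.9 kcal/mol in the median, at least twice as far as a gap (0.2 kcal/mol); these numbers leave aside how near either level comes to the truth.

Here the gap moves by 0.2 kcal/mol, which is within the allowance of 0.3 kcal/mol; and the order stands: the lower barrier is the difluoromethyl member's at M06-2X/def2-TZVP and at ωB97M-V/def2-TZVP.

How often such an estimate holds was counted on some computed cases of the class; for further cases it may hold less often.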